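In which ring of atoms do the bonds change? Any answer has to start from the structures, and the step as drawn is `CC(=O)O[C:6]([CH:2]=[CH2:8])=[CH2:9].FC[CH:7]=[O:5]>>CC(=O)O[C:6]1=[CH:2][CH2:8][C@H:7](CF)[O:5][CH2:9]1`. The step drawn here, read from left to right, is a hetero-Diels-Alder reaction of a diene with a heterodienophile. At the saddle point the reacting atoms form a ring of six atoms, namely C8, C2, C6, C9, O5 and C7, and the transition state is exo. What must happen inside that ring can be read off the drawing. Two bonds form: C8-C7 joins a methylene end of the diene to the carbonyl carbon, and C9-O5 joins the other methylene end to the carbonyl oxygen. C2-C6 rises to a double bond. C8-C2 drops to a single bond, C6-C9 drops to a single bond, and C7-O5 drops to a single bond. The acetoxy group stays on C6, and the fluoromethyl group stays on C7.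

Two things have to be known about this step: how high its barrier is and what its reaction energy is. A sceptic asks a third thing at once: at which level of theory? The saddle point and the minima on both sides were optimised at B3LYP-D3(BJ)/def2-SVP, and each further level is a single point on those geometries. Here the level is B3LYP-D3(BJ)/def2-SVP in the gas phase, energies are told in electronic energy and a barrier is measured from the separated molecules, save where something else is named. What, then, does the geometry's own level say? The calculation gives a barrier of 19.0 kcal/mol at B3LYP-D3(BJ)/def2-SVP in the gas phase, in electronic energy, above the separated molecules. For the whole step it has a -30.4 kcal/mol reaction energy at B3LYP-D3(BJ)/def2-SVP in the gas phase, in electronic energy, between the separate, relaxed molecules of the two sides.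

Are these numbers tied to that level, and by how much? Each further level has to be asked in turn. What does PBE0-D3(BJ)/def2-TZVP give? Its answer for the saddle point is a barrier of 19.3 kcal/mol at PBE0-D3(BJ)/def2-TZVP//B3LYP-D3(BJ)/def2-SVP in the gas phase, in electronic energy, above the separated molecules. For the whole step it yields a -33.8 kcal/mol reaction energy at PBE0-D3(BJ)/def2-TZVP//B3LYP-D3(BJ)/def2-SVP in the gas phase, in electronic energy, between the separate, relaxed molecules of the two sides. How large is the shift? Set against B3LYP-D3(BJ)/def2-SVP, PBE0-D3(BJ)/def2-TZVP//B3LYP-D3(BJ)/def2-SVP moves the barrier, counted from the separated molecules, by 0.3 kcal/mol: the two values count as about the same; both barriers are in electronic energy in the gas phase.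

And with another functional and that kind of basis set? The next single point brings a barrier of 24.3 kcal/mol at ωB97M-V/def2-TZVP//B3LYP-D3(BJ)/def2-SVP in the gas phase, in electronic energy, above the separated molecules. The step then carries a -31.0 kcal/mol reaction energy at ωB97M-V/def2-TZVP//B3LYP-D3(BJ)/def2-SVP in the gas phase, in electronic energy, between the separate, relaxed molecules of the two sides. What is the shift this time? Set against B3LYP-D3(BJ)/def2-SVP, ωB97M-V/def2-TZVP//B3LYP-D3(BJ)/def2-SVP raises the barrier, counted from the separated molecules, by 5.3 kcal/mol; both barriers are in electronic energy in the gas phase.

Two levels remain, and they share one functional while differing in basis set. Take ωB97X-D/def2-SVP to begin with. Here the calculation arrives at a barrier of 23.0 kcal/mol at ωB97X-D/def2-SVP//B3LYP-D3(BJ)/def2-SVP in the gas phase, in electronic energy, above the separated molecules. Its figure for the step is a -35.9 kcal/mol reaction energy at ωB97X-D/def2-SVP//B3LYP-D3(BJ)/def2-SVP in the gas phase, in electronic energy, between the separate, relaxed molecules of the two sides. Against the geometry's own level, what is the shift? Set against B3LYP-D3(BJ)/def2-SVP, ωB97X-D/def2-SVP//B3LYP-D3(BJ)/def2-SVP raises the barrier, counted from the separated molecules, by 4.0 kcal/mol; both barriers are in electronic energy in the gas phase.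

What happens when only the basis set is exchanged? The last single point delivers a barrier of 24.2 kcal/mol at ωB97X-D/6-311+G(d,p)//B3LYP-D3(BJ)/def2-SVP in the gas phase, in electronic energy, above the separated molecules. Beside it stands a -30.4 kcal/mol reaction energy at ωB97X-D/6-311+G(d,p)//B3LYP-D3(BJ)/def2-SVP in the gas phase, in electronic energy, between the separate, relaxed molecules of the two sides. One question is left, the shift of this last level. Set against B3LYP-D3(BJ)/def2-SVP, ωB97X-D/6-311+G(d,p)//B3LYP-D3(BJ)/def2-SVP raises the barrier, counted from the separated molecules, by 5.2 kcal/mol; both barriers are in electronic energy in the gas phase.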